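I start with what the forecaster could see: the drawn reaction and the list of bonds that change. It could see no number of the calculation. Here is the reaction: `C[C:4](=O)[CH:3](N)[C:7](C)(C)[OH:1]>>C[C:4](=O)[C:7](C)(C)[CH:3](N)[OH:1]`. I go through it atom by atom. On the left, C3 carries the amino group and one hydrogen. C3 is bonded to C4, the carbonyl carbon of the ketone, and C4 also carries a methyl group. C3 is bonded to C7 as well. C7 carries two methyl groups and the hydroxyl oxygen O1. On the right, C4 is bonded to C7 and O1 is bonded to C3. C3 and C7 stay bonded. So four bonds change. C3-C4 breaks. C7-O1 breaks. C7-C4 forms. C3-O1 forms. The reacting atoms C3, C4, C7 and O1 form a ring of four atoms at the transition state.

The forecaster reasoned that two groups trade places across one carbon-carbon bond in one motion. It judged that such an exchange would be orbitally awkward. The forecaster mistakenly expected no lone pair or pi system to be placed to lower the cost, though the amino nitrogen on C3 and the moving oxygen O1 both carry lone pairs that can take part. In line with that expectation, it reasoned that the carbonyl on C4 should be of no use because that group would itself be in transit. It expected some help from the amino group on C3, and it expected the same from the two methyl groups on C7. The forecaster concluded that this help should fall short of the cost with no catalyst and no solvent present. The forecaster judged that the two ends of the path should lie close in energy. It expected the transition state to sit near the middle of the path for that reason. The forecaster pictured a forming C7-C4 that would be long but clearly engaged. It expected the breaking C7-O1 to be stretched as well. It argued that both partial bonds should be about equally developed, and that this should mean a central position.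

I leave the forecast now and go to the calculation. I want the ends of the path in hand before the saddle point. Two bonds break, so I need their starting lengths. The optimised reactant has C3-C4 at 1.54 Å at the reactant end of the path and C7-O1 at 1.43 Å. Two bonds form, so I need their final lengths. The optimised product has C7-C4 at 1.55 Å at the product end of the path and C3-O1 at 1.42 Å. Those are my reference points.

Now the energy. The level is ωB97M-V/def2-TZVP//B3LYP-D3(BJ)/def2-SVP in the gas phase and the energies are given in electronic energy, unless something else is named; a barrier is counted from the minimum at the reactant end of the path. I set the two ends against each other. The calculation puts a reaction energy in electronic energy between the minima at the two ends of the path at ωB97M-V/def2-TZVP//B3LYP-D3(BJ)/def2-SVP in the gas phase that comes to -3.3 kcal/mol on this step. Now the climb between them. The step costs a 94.4 kcal/mol barrier in electronic energy above the minimum at the reactant end of the path at ωB97M-V/def2-TZVP//B3LYP-D3(BJ)/def2-SVP in the gas phase. The blind forecast of 55.0 kcal/mol for the barrier in electronic energy above the minimum at the reactant end of the path at ωB97M-V/def2-TZVP//B3LYP-D3(BJ)/def2-SVP in the gas phase came out 39.4 kcal/mol too low.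

The saddle point carries a single imaginary frequency of 825i cm-1. Now its geometry, one bond at a time. I take C7-C4, the new bond between the carbonyl carbon and C7. The optimised saddle point has C7-C4 at 2.25 Å at the transition state. The forecast of 2.10 Å for C7-C4 came out 0.15 Å too short, which counts as a hit. I take C7-O1 now, the bond that breaks at the hydroxyl oxygen. The structure has C7-O1 at 2.12 Å. The forecast of 1.95 Å for C7-O1 came out 0.17 Å too short. Two bonds remain. The same structure gives C3-C4 at 2.26 Å and C3-O1 at 2.23 Å.

Lengths are one measure. Bond orders are another. The bond orders are of Wiberg's kind, in the IAO basis and the charges are IAO charges, at B3LYP-D3(BJ)/def2-SVP. I compare the two bonds that break. The bond order of C3-C4 at the transition state, 0.22, and that of C7-O1, 0.24, are about the same. Then the two that form. The bond order of C7-C4 at the transition state, 0.27, is larger than that of C3-O1, 0.16. I check the two moving atoms as well. The calculation has O1 with a charge of -0.54 e at the reactant end of the path and O1 with a charge of -0.83 e at the transition state. The moving carbon shows C4 with a charge of 0.38 e at the reactant end of the path and C4 with a charge of 0.25 e at the transition state.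

How far has each bond come? C3-C4 stands at 77% of its change in bond order, and C7-O1 stands at 78% of its change in bond order. C7-C4 stands at 28% of its change in bond order, and C3-O1 stands at 14% of its change in bond order. On average the four forming and breaking bonds stand at 49% of their change in bond order. As to where the saddle point lies on the path, the blind forecast that the transition state would be central holds: the saddle point is central.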